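Groups beside the moving bond come first. In `[cH:5]1cc2[c:11]([n:4]1-[c:6]1[c:1]([cH:3]cc[cH:10]1)[C:2](=[O:9])O)[cH:8]cc(c2)OCCCNc1ccccn1`, molecule A, a carboxylic acid group sits on the benzene ring directly beside the axis, and the neighbouring atom on the other side of the axis carries a hydrogen. In `c12n([cH:16][c:19]([c:17]2c([CH3:13])ncn1)-[c:21]1[cH:20]ccc[c:14]1[O:22]C)[C@H]1[C@H](O)[C@H](O)[C@@H](CO)O1`, molecule B, a methoxy group holds the same spot on the benzene ring, again with a hydrogen on the other side. The partner ring looks alike in both drawings: a five-membered ring fused to a six-membered ring, with a hydrogen-bearing neighbour and a fusion atom flanking the axis. The differences at the moving part lie in the axis atoms and the benzene substituent. N4-C6 joins a ring nitrogen to a benzene carbon, C21-C19 joins two carbons, and an acid group in A stands where B has an oxygen carrying a methyl group.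

Behind both geometries and energies stands OrbMol v2, which is a neural network potential. I take each molecule in turn and keep the labels in front of me. The step, each time, is a rotation around the bond linking two aromatic rings, by way of the flat form.

Molecule A first. Of the four atoms beside the axis of molecule A, C5 bears a hydrogen, C11 belongs to a fused ring, C10 bears a hydrogen and C1 bears an acyl carbon. That leaves two edges to watch as the rings swing through. Going through the plane brings C11 of molecule A past C10 and C5 past C1. Next come the angles along the path. Before the turn the twist about N4-C6 of molecule A is about 60°, at the transition state 3°, after the turn about 60°. The torsion C11-N4-C6-C1 of molecule A measures -177° at the saddle. Which contact do I check first? On the edge where C11 of molecule A faces C10, the closest contact at the saddle point is H8···H10 at 1.70 Å. Now the other edge. Where C5 of molecule A passes C1, the nearest approach is H5···C2 at 2.15 Å. Then the axis and the angle at its benzene end. N4-C6 of molecule A is 1.41 Å at all three points. The angle N4-C6-C10 of molecule A reads 120° at the saddle, against 119° before the turn and 119° after the turn. Atom C2 carries O9 and a hydroxyl group. The group joined through C2-C1 of molecule A turns as well.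

What does the whole turn cost? The zero is the starting minimum, with gas-phase electronic energy. The turn takes a climb of 13.5 kcal/mol to the saddle point for molecule A. One starting conformer of each molecule was followed. The end minus the start of molecule A comes to 0.7 kcal/mol, and the two count as level. The potential was built to copy ωB97M-V/def2-TZVPD.

Molecule B next, where the benzene ring sits on C19 and the five-membered ring holds a sugar on its nitrogen. Next to the axis of molecule B, C14 bears a methoxy group, C20 bears a hydrogen, C17 belongs to a fused ring and C16 bears a hydrogen. In the flat form of molecule B C14 lines up with C16, and C20 with C17. Again the angles come before the contacts. The angle between the two ring planes of molecule B goes from about 50° before the turn to 0° in the transition state and to about 50° after the turn. The torsion angle C14-C21-C19-C17 of molecule B measures 180° in the transition structure. Which contact comes first here? On the edge where C14 of molecule B faces C16, the closest contact at the saddle point is O22···H16 at 2.05 Å. Where C20 of molecule B passes C17, H20···H13 closes to 1.92 Å in the transition state. Last come the geometry entries at the axis. The angle C14-C21-C19 of molecule B is 121° before the turn, 123° at the saddle and 121° after the turn. At the transition state C21-C19 of molecule B comes to 1.49 Å; it is 1.48 Å before the turn and 1.48 Å after the turn. The path of B runs through a saddle point 8.4 kcal/mol above the start for molecule B. End minus start of molecule B comes to 0.1 kcal/mol, and the two count as level.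

Now the two side by side. From molecule B to molecule A the barrier goes up by 5.1 kcal/mol. Look back at both drawings for a moment: a chain ending in a pyridine ring hangs off the fused system of A, while a sugar ring sits on the ring nitrogen of B and a methyl group sits on its six-membered ring. The molecules differ in more than the groups beside the axis. One last reminder for revision. A single saddle point was computed for each molecule, and more may exist.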